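Student: In this shift of a cyanate group across an allyl unit, where does the transition state lie, and do the two bonds change as a pair?

Let us begin with what is drawn. The reactant is `CC(C)(C)O/[CH:2]=[CH:7]/[CH2:1][O:6][C:8]#[N:3]`. C1 is a methylene carbon that carries the cyanate oxygen O6. O6 is bonded to C8, and C8 is triply bonded to the terminal nitrogen N3. On the other side, C1 is joined to C7, and C7 is doubly bonded to C2. C2 carries a tert-butoxy group through its oxygen. The product is `CC(C)(C)O[C@@H:2]([CH:7]=[CH2:1])[N:3]=[C:8]=[O:6]`. Comparing the two drawings tells us what has to happen. N3-C2 forms. O6-C1 breaks. C7-C2 drops to a single bond, and C1-C7 rises to a double bond. N3-C8 drops to a double bond, and C8-O6 rises to a double bond, which leaves an isocyanate group on C2. The reacting atoms C1, O6, C8, N3, C2 and C7 make up a ring of six atoms at the transition state.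

Before any number, here is what a forecaster who saw only the structures made of this. The forecaster pictured one cyclic passage, and it expected no intermediate and no shoulder on the way. The forecaster reasoned that the cyanate oxygen leaves readily, and that the tert-butoxy oxygen on C2 could support positive charge on the allyl part. From this it expected the breaking of the carbon-oxygen bond to run ahead of the making of the carbon-nitrogen bond. The forecaster thought the rearrangement clearly downhill, so it expected a transition state with few of the bond changes done. The forecaster argued that donor and leaving group should bring the barrier below that of a plain hydrocarbon shift of this kind.

Now we walk the path, and two conventions are needed. For the energies, barriers are counted from the minimum at the reactant end of the path; unless something else is named they are given in electronic energy, in the gas phase, at B3LYP-D3(BJ)/def2-SVP. For the bonds, the bond orders are of Wiberg's kind, in the IAO basis.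

Look at the two ends of the six-atom array near the reactant end of the path: at 1% of the stretch of the path in which the bonds change the electronic energy at B3LYP-D3(BJ)/def2-SVP in the gas phase is 3.0 kcal/mol above the minimum at the reactant end of the path, with N3-C2 at 2.93 Å (bond order 0.02), O6-C1 at 1.59 Å (0.71).

Where is the top? The calculation places the transition state lies at 22% of the stretch of the path in which the bonds change. The climb to it is a barrier in electronic energy above the minimum at the reactant end of the path at B3LYP-D3(BJ)/def2-SVP in the gas phase that comes to 5.8 kcal/mol. Single-point energies on the same geometries yield a barrier in electronic energy above the minimum at the reactant end of the path at ωB97M-V/def2-TZVP//B3LYP-D3(BJ)/def2-SVP in the gas phase that comes to 9.9 kcal/mol. On the height, the blind forecast of 18.0 kcal/mol for the barrier in electronic energy above the minimum at the reactant end of the path at B3LYP-D3(BJ)/def2-SVP in the gas phase came out 12.2 kcal/mol too high. The blind forecast that the transition state would be early holds: judged by how far the bond changes have come, the transition state is early.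

Past the top, keep your eye on the same two distances, now on the product side: at 75% of the stretch of the path in which the bonds change the electronic energy at B3LYP-D3(BJ)/def2-SVP in the gas phase is 2.6 kcal/mol below the minimum at the reactant end of the path, with N3-C2 at 1.99 Å (bond order 0.46), O6-C1 at 2.71 Å (0.04).

Now your second question, the sequence. The blind forecast that O6-C1 would change before N3-C2 along the path holds: along the path O6-C1 changes before N3-C2.

That leaves the form of the path as a whole: the forecast that the path would run in one stage holds: the path has a single stage.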